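Which bonds have to be made and broken in this step, and what sits at the atoms that react?

Take them from the labels of the reaction as drawn: `C[O:4][C:5](=[CH2:3])[C:9](=[OH+])/[CH:8]=[CH:2]/Cl>>C[O:4][C+:5]1[CH2:3][C@@H:2](Cl)[CH:8]=[C:9]1O`. As drawn, from left to right, this step is a Nazarov cyclisation.

One bond has to be made, C3-C2, and no bond has to be broken outright; the other drawn changes are changes of bond order. Look at the reactant, an open-chain cation. Its chain runs from C3 through C5, C9 and C8 to C2. C3 is a methylene end, joined by a double bond to C5. C5 carries the methoxy group through O4 and is bonded to C9. C9 bears an oxygen that is drawn doubly bonded, with a hydrogen on it and the formal positive charge. C9 and C8 are joined by a single bond, and C8 is joined by a double bond to C2. C8 and C2 each carry one hydrogen, and C2 also carries the chlorine. So the two ends of the chain are a methylene carbon and a carbon bearing chlorine, and these are the atoms that meet.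

C3-C2 forms. C3-C5 drops to a single bond. C8-C2 drops to a single bond. C9-C8 rises to a double bond.

The product is a five-membered carbon ring, closed by the new C3-C2 bond. C2 is now a stereocentre bearing chlorine and hydrogen, the oxygen on C9 is a hydroxyl group on the ring double bond, and the formal positive charge stands on C5, beside the methoxy group.

The geometries come from B3LYP-D3(BJ)/def2-SVP; the barriers, electronic energies in the gas phase, count from the reactant at its lowest located minimum. From B3LYP/def2-SVP to B3LYP-D3(BJ)/def2-SVP this step's barrier goes from 24.6 kcal/mol to 22.8 kcal/mol: by -1.8 kcal/mol. In its class, 133 steps computed alike, the same change comes to -1.4 kcal/mol in the median and to between -2.2 kcal/mol and -0.6 kcal/mol in eight of ten: this step lies inside that span. In eight of ten or more of these steps the class's median, added to the barrier at B3LYP/def2-SVP, gave the barrier at B3LYP-D3(BJ)/def2-SVP to within 0.8 kcal/mol: on a next step of the class computed alike allow for that much. This step's own sum, 23.2 kcal/mol, misses its barrier at B3LYP-D3(BJ)/def2-SVP by 0.4 kcal/mol: within the allowance; without the median added the miss is 1.8 kcal/mol; this step is itself among the 133 steps counted.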